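On seeing `CC/[N:1]=[CH:4]/[C:7](CC)=[N+:5]=[N-:2]>>CC[n:1]1[cH:4][c:7](CC)[n:5][n:2]1`, the forecaster pictured a conjugated chain from N1 through C4 and C7 to N5 and N2, and it reasoned that the two ends of that chain would meet.

As drawn, from left to right, this step is a ring closure of an alpha-diazoimine to a 1,2,3-triazole.

I stay with the drawing for a moment. N1 carries an ethyl group and is double-bonded to C4. C4 is joined to C7, and C7 carries the second ethyl group. C7 is double-bonded to N5, and N5 is double-bonded to N2. N5 bears the formal plus charge and N2 the formal minus charge. The one new bond is N1-N2. The product, `CCc1cn(CC)nn1`, is a five-membered ring.

Now the forecast, step by step. The forecaster assumed a strongly downhill closure because the product ring would gain stabilization and the diazo unit would be reactive. It reasoned that such a closure should pass through an early transition state. It expected N1-N2 to be still long at that point, and it guessed a definite distance. The barrier should lie above that of a bare rotation because the diazo group would have to bend. The forecaster judged that it should stay below that of a typical hydrocarbon ring closure.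

I turn to the energies. Unless something else is named, barriers are counted from the reactant at its lowest located minimum and given in free energy (low modes after Grimme, 1 atm), in the gas phase, at ωB97M-V/def2-TZVP//B3LYP-D3(BJ)/def2-SVP.

I fix the two ends of the path first. Between them the calculation sets a -25.3 kcal/mol reaction energy in free energy (low modes after Grimme, 1 atm) between the reactant and the product, each at its lowest located minimum at ωB97M-V/def2-TZVP//B3LYP-D3(BJ)/def2-SVP in the gas phase.

Next, the climb between those ends. The calculation gives a barrier of 10.6 kcal/mol in free energy (low modes after Grimme, 1 atm) above the reactant at its lowest located minimum at ωB97M-V/def2-TZVP//B3LYP-D3(BJ)/def2-SVP in the gas phase.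

The blind forecast of 12.0 kcal/mol for the barrier in free energy (low modes after Grimme, 1 atm) above the reactant at its lowest located minimum at ωB97M-V/def2-TZVP//B3LYP-D3(BJ)/def2-SVP in the gas phase proved 1.4 kcal/mol too high, which counts as a hit.

I want to be sure what kind of point this is. The saddle point carries a single imaginary frequency of 191i cm-1. Along the path the bonds change in one stage.

Now the new bond itself. In the product it settles at an N1-N2 distance of 1.34 Å at the product end of the path. Back at the saddle point, the optimised structure has an N1-N2 distance of 2.29 Å at the transition state.

The forecast of 2.05 Å for N1-N2 proved 0.24 Å too short.

Distances alone leave me short of the electrons, so I bring in two further measures: by bond order is meant the Wiberg bond order in the IAO basis, by charge the IAO charge, at B3LYP-D3(BJ)/def2-SVP.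

I begin with the two atoms that meet. For the imine end I set N1 with a charge of -0.31 e at the reactant end of the path beside N1 with a charge of -0.27 e at the transition state. For the diazo end I set N2 with a charge of -0.10 e at the reactant end of the path beside N2 with a charge of -0.06 e at the transition state.

Then the bonds. Along the chain I read a bond order of 1.18 for C4-C7, a bond order of 1.73 for N1-C4 and a bond order of 2.20 for N5-N2. The bond that closes the ring stands at a bond order of 0.31 for N1-N2. N1-N2 has covered 20% of the way to its product bond order.

That leaves the position of the saddle point on the path: the blind forecast that the transition state would be early holds: this is an early transition state.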